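A: Start with what is drawn in `C/[CH:3]=[CH:4]/[CH2:2][O:7]/[CH:5]=[CH:8]/Oc1ccccc1`. C3 carries a methyl group and is double-bonded to C4. C8 carries a phenoxy group and is double-bonded to C5.

B: And what links the two double bonds?

A: C4 is joined to the methylene carbon C2, C2 to O7, and O7 to C5. The chain C3, C4, C2, O7, C5, C8 therefore runs over six atoms, with the methyl group and the phenoxy group at its two ends.

B: Which bonds have to change?

A: C8-C3 forms and O7-C2 breaks. C5-O7 rises to a double bond, and C5 becomes an aldehyde carbon. C2-C4 rises to a double bond, and C2 becomes the end of a vinyl group. C8-C5 drops to a single bond, and C4-C3 drops to a single bond.

B: So the fork does not lie in the bonds. Both paths make and break the same ones?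

A: Yes. The paths go by the shape of their transition state, a ring of six reacting atoms: chair on one path, boat on the other. The chair path leads to `C=C[C@@H](C)[C@@H](C=O)Oc1ccccc1` and the boat path to `C=C[C@@H](C)[C@H](C=O)Oc1ccccc1`.

B: How do those two products differ?

A: In both, C3 bears the methyl group and the vinyl group, and C8 bears the phenoxy group and the aldehyde group. They are diastereomers, which differ in the relative configuration at C3 and C8.

B: What would one have predicted from the structures alone?

A: The forecaster expected that the chair path would have the lower barrier. It reasoned that the partial bonds in the chair would be staggered. It reasoned too that the methyl group and the phenoxy group would sit pseudoequatorial there, away from each other. The forecaster pictured eclipsed termini in the boat, with the groups on C3 and C8 brought into closer contact. The forecaster argued that the phenoxy group on C8 should act on chair and boat alike and should leave the ordering unchanged. The forecaster guessed a definite gap between the two barriers as well.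

B: Then the barriers.

A: The level is ωB97M-V/def2-TZVP//B3LYP-D3(BJ)/def2-SVP in the gas phase, the energies are given in electronic energy and a barrier is counted from the reactant at its lowest located minimum, unless something else is named. The blind forecast that the chair path would have the lower barrier holds: the barrier in electronic energy above the reactant at its lowest located minimum at ωB97M-V/def2-TZVP//B3LYP-D3(BJ)/def2-SVP in the gas phase on the boat path, 33.4 kcal/mol, is higher than that on the chair path, 28.7 kcal/mol.

B: And the margin?

A: The blind forecast of 4.0 kcal/mol for the gap by which the chair path would lie below the other, both barriers taken in electronic energy above the reactant at its lowest located minimum at ωB97M-V/def2-TZVP//B3LYP-D3(BJ)/def2-SVP in the gas phase, came out 0.7 kcal/mol too small, which counts as a hit. Set side by side, the barrier in electronic energy above the reactant at its lowest located minimum at ωB97M-V/def2-TZVP//B3LYP-D3(BJ)/def2-SVP in the gas phase of the chair path lies 4.7 kcal/mol below that of the boat path. The chair path is favoured over the boat path, of the paths computed.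

B: What do the two reaction energies look like?

A: On the product side, the reaction energy in electronic energy between the reactant and the product, each at its lowest located minimum at ωB97M-V/def2-TZVP//B3LYP-D3(BJ)/def2-SVP in the gas phase on the boat path, -19.5 kcal/mol, is lower than that on the chair path, -17.9 kcal/mol.

B: Now the saddle points.

A: Charges are IAO charges and bond orders are Wiberg bond orders in the IAO basis, at B3LYP-D3(BJ)/def2-SVP. The transition state is central in both paths.

B: Take the two bonds drawn as forming and breaking. Where do they stand on the chair path?

A: At the chair transition state, O7-C2 is further along than C8-C3.

B: And on the boat path?

A: O7-C2 is further along than C8-C3 at the boat transition state.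

B: How far has the breaking bond gone on each path?

A: The share of its change in bond order that O7-C2 has made at the chair transition state, 59%, is smaller than that at the boat transition state, 67%.

B: And the forming bond, and the charges on the reacting atoms?

A: The two paths are about the same in the share of its change in bond order that C8-C3 has made, the charge on C8, the charge on O7, the charge on C2 and the charge on C3, all at the transition state.

B: Is there a second pair of barriers to set beside the first?

A: The barrier in electronic energy above the reactant at its lowest located minimum at B3LYP-D3(BJ)/def2-SVP in the gas phase on the chair path, 22.5 kcal/mol, is lower than that on the boat path, 25.8 kcal/mol.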